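We stand at the board with the step as drawn: `C[CH2:5][OH:3].Fc1cc(F)cc(C[CH:8]=[O:6])c1>>C[CH:5]=[O:3].Fc1cc(F)cc(C[CH2:8][OH:6])c1`. C5 carries a methyl group, the hydroxyl oxygen O3 and H5, and H3 sits on O3. C8 is an aldehyde carbon double-bonded to O6, and a methylene joins it to a benzene ring with two fluorines. As drawn, from left to right, this step is an uncatalysed transfer of two hydrogens from an alcohol to a carbonyl group. Reading across the arrow, H5-C8 and H3-O6 form, while H5-C5 and O3-H3 break. C5-O3 rises to a double bond and C8-O6 drops to a single bond.

What would we expect from the structures alone? The forecaster reasoned that the whole cost of polarising the carbonyl and loosening the carbon-hydrogen bond would fall on the transition structure, since no acid, base or metal would assist. The forecaster judged that bond to be strong and non-polar. It reasoned that only the hydroxyl proton would be there to stabilise the charge building on O6. The forecaster thought the difluorophenyl group should make C8 somewhat more electrophilic through the methylene and should lower the barrier only a little. The forecaster reasoned that bonds of the same types would be made and broken, so the two sides should lie close. It expected the arylethyl fragment to be a slightly worse host for the carbonyl than the methyl group, so the step should run slightly downhill.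

Now we turn to the height of the saddle point. Here the level is ωB97M-V/def2-TZVP//B3LYP-D3(BJ)/def2-SVP in the gas phase, energies are told in electronic energy and a barrier is measured from the separated molecules, save where something else is named. The calculation gives a barrier of 26.3 kcal/mol above the separated molecules, in electronic energy at ωB97M-V/def2-TZVP//B3LYP-D3(BJ)/def2-SVP in the gas phase. The blind forecast of 38.0 kcal/mol for the barrier in electronic energy above the separated molecules at ωB97M-V/def2-TZVP//B3LYP-D3(BJ)/def2-SVP in the gas phase lies 11.7 kcal/mol over the calculated value.

Let us walk through the kinds of energy. Next on the board is a barrier of 23.8 kcal/mol above the separated molecules, in electronic energy with zero-point energy at ωB97M-V/def2-TZVP//B3LYP-D3(BJ)/def2-SVP in the gas phase. Enthalpy brings us to a barrier of 22.9 kcal/mol above the separated molecules, in enthalpy at ωB97M-V/def2-TZVP//B3LYP-D3(BJ)/def2-SVP in the gas phase. Moving to free energy, we write down a barrier of 36.4 kcal/mol above the separated molecules, in free energy (harmonic, 1 atm) at ωB97M-V/def2-TZVP//B3LYP-D3(BJ)/def2-SVP in the gas phase. Treating the low modes after Grimme puts us at a barrier of 37.1 kcal/mol above the separated molecules, in free energy (low modes after Grimme, 1 atm) at ωB97M-V/def2-TZVP//B3LYP-D3(BJ)/def2-SVP in the gas phase. The standard state of a free energy for dissolved species is each species at unit molar concentration, not at a set gas pressure. On that state we write a barrier of 34.5 kcal/mol above the separated molecules, in free energy (harmonic, 1 M) at ωB97M-V/def2-TZVP//B3LYP-D3(BJ)/def2-SVP in the gas phase. The same state with the low modes after Grimme gives a barrier of 35.2 kcal/mol above the separated molecules, in free energy (low modes after Grimme, 1 M) at ωB97M-V/def2-TZVP//B3LYP-D3(BJ)/def2-SVP in the gas phase.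

So far every count has started from the separated molecules. The other starting point is the complex of the two partners. From there the calculation has a barrier of 34.1 kcal/mol above the complex of the two partners, in electronic energy at ωB97M-V/def2-TZVP//B3LYP-D3(BJ)/def2-SVP in the gas phase. In free energy the same start gives a barrier of 32.2 kcal/mol above the complex of the two partners, in free energy (harmonic, 1 atm) at ωB97M-V/def2-TZVP//B3LYP-D3(BJ)/def2-SVP in the gas phase. We can also ask how far apart the two zeros lie. Counted from the complex of the two partners the barrier in electronic energy at B3LYP-D3(BJ)/def2-SVP in the gas phase is 11.5 kcal/mol higher than counted from the separated molecules. One caution: in a basis of this size each partner borrows the other's basis functions once the two are close, which lowers the complex and the transition state by a few kcal/mol against the separated molecules (basis-set superposition).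

Where does the step lead? The step has a -3.1 kcal/mol reaction energy between the separate, relaxed molecules of the two sides, in electronic energy at ωB97M-V/def2-TZVP//B3LYP-D3(BJ)/def2-SVP in the gas phase. The blind forecast of -2.0 kcal/mol for the reaction energy in electronic energy between the separate, relaxed molecules of the two sides at ωB97M-V/def2-TZVP//B3LYP-D3(BJ)/def2-SVP in the gas phase lies 1.1 kcal/mol over the calculated value and counts as a hit. The path has a -3.8 kcal/mol reaction energy between the minima at the two ends of the path, in electronic energy at ωB97M-V/def2-TZVP//B3LYP-D3(BJ)/def2-SVP in the gas phase. We also note a -3.9 kcal/mol reaction energy between the minima at the two ends of the path, in electronic energy at B3LYP-D3(BJ)/def2-SVP in the gas phase.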